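The question is which bonds change in the step `Fc1c(F)c(F)c(C[S@H+:7][SiH2-:1])c(F)c1F>>Fc1c(F)c(F)c(C[S:7][SiH3:1])c(F)c1F`, and what separates its two sides in energy. In the reactant `Fc1c(F)c(F)c(C[SH+:7][SiH2-:1])c(F)c1F`, the hydrogen H7 sits on sulfur S7, which bears a positive formal charge, while silicon Si1 bears a negative formal charge. A methylene group stands next to S7. That methylene group carries a six-membered benzene ring with five fluorine atoms, one on every ring carbon that does not bear the methylene group. As drawn, from left to right, this step is a shift of a hydrogen from sulfur to silicon in the Lewis adduct of a silylene with a single thiol molecule, the second half of the insertion into the S-H bond, computed in the gas phase.

The reactant is one molecule that holds both formal charges, a positive and a negative one, and its net charge is zero. The product `Fc1c(F)c(F)c(C[S:7][SiH3:1])c(F)c1F` is also one molecule, and it has no formal charge on any atom. One bond is new on the product side, Si1-H7. One bond is gone, S7-H7. Sulfur S7 has three bonds as drawn in the reactant and two in the product. Silicon Si1 has three bonds as drawn in the reactant and four in the product. Si1 bears two hydrogens in the reactant and three in the product, the former H7 being the third, and S7 bears none in the product. The level is B3LYP-D3(BJ)/def2-SVP in the gas phase, for geometries and harmonic frequencies too; in this class one molecule becomes another; both reaction energies are taken between the reactant and the product, each at its lowest located minimum, the reactant side's energy being taken off the product side's. The correction of this step is +0.8 kcal/mol: its reaction energy is -43.7 kcal/mol in electronic energy and -42.9 kcal/mol with zero-point energy. Zero-point energy is what vibrations hold even at absolute zero, and the correction is its change from the reactant side to the product side; no molecule is gained or lost here, so the correction reflects stiffer or softer vibrations, not more or fewer of them. For the 17,607 computed steps of whatever class in which one molecule becomes another, the largest with 26 non-hydrogen atoms, 0.0 kcal/mol is the median correction, and from -0.9 kcal/mol to +1.9 kcal/mol lie four in five; a step of an unknown class can go by the rule by the count of molecules: its electronic reaction energy alone, with a margin of 1.9 kcal/mol. +0.8 kcal/mol is the median correction of 141 counted steps of this one class; four in five of them lie from +0.7 kcal/mol to +1.0 kcal/mol; this step lies inside that range. On a further step of the class the estimate of the reaction energy with zero-point energy is its electronic reaction energy plus 0.8 kcal/mol, with a margin of 0.2 kcal/mol, that range's farthest reach from its median, which covers at least four in five of the counted steps; the margins told here describe the correction's spread, not the reaction energy's accuracy. On this step the rule by the count of molecules adds nothing: -43.7 kcal/mol against -42.9 kcal/mol computed, 0.8 kcal/mol apart, inside the count's margin of 1.9 kcal/mol. The class's rule on this step: -43.7 kcal/mol plus 0.8 kcal/mol gives -42.9 kcal/mol, which is the computed value to the tenth; the nearer estimate is the class's.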